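On seeing `CCC(=O)OC` set beside `COC1(O)CC1`, the forecaster thought of a hydrogen that would have to be handed over within a very small ring of reacting atoms. The labelled reaction is `CO[C:4](C[CH3:1])=[O:2]>>CO[C:4]1([OH:2])C[CH2:1]1`. Read off the drawing, C1 is the terminal methyl carbon of the chain, C4 is the carbonyl carbon, O2 is the carbonyl oxygen and H1 is one hydrogen on C1. Between reactant and product, C1-C4 forms, O2-H1 forms and C1-H1 breaks. The new carbon-carbon bond gives the product a ring of three carbon atoms, and C4 carries both a methoxy group and a hydroxyl group there.

The forecaster reasoned that a four-centre arrangement of C1, C4, O2 and H1 would give poor orbital overlap for the moving hydrogen. It reasoned that such a shift onto a carbonyl oxygen should be intrinsically difficult. The forecaster argued that the exchange of bonds would be a costly one, since a carbonyl double bond and an unactivated bond from carbon to hydrogen would be given up for a small ring and a hydroxyl group. The product was therefore expected to sit high in energy, and the transition state would have to sit higher. The forecaster judged that donation from the methoxy group could help C4 somewhat, but that it could not rescue the four-centre constraint. On both counts a very high barrier was expected. The forecaster inferred that so costly a step should have a transition state that looks like the product. At that point C1 and C4 were expected to be fairly close, and C1-H1 should be clearly stretched.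

Bond orders (Wiberg, IAO basis) and IAO charges are ours, at B3LYP-D3(BJ)/def2-SVP on the geometries of the data set of Grambow, Pattanaik and Green, as is any energy named at that level. The saddle point and the energies at ωB97X-D3/def2-TZVP are that set's own: enthalpies in the gas phase, each side as the set optimised it. The set checked that the motion of the imaginary mode fits the bonds that change, and it reports no path followed down from the saddle point.

At the saddle point the reacting atoms form a ring of four atoms, and the vibrational analysis there shows a single imaginary frequency of 751i cm-1. For the ring-closing contact the optimised structure has a C1-C4 distance of 2.17 Å at the transition state, set against a C1-C4 distance of 1.50 Å in the product. On this carbon-carbon separation: the blind forecast of 1.95 Å for C1-C4 at the transition state came out 0.22 Å too short. The bond from the methyl carbon to the hydrogen comes next. It shows a C1-H1 distance of 1.09 Å in the reactant and a C1-H1 distance of 1.99 Å at the transition state. The forecast of 1.45 Å for C1-H1 came out 0.54 Å too short. The hydrogen's new partner is O2, and the geometry has an O2-H1 distance of 1.01 Å beside an O2-H1 distance of 0.96 Å in the product.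

The bond orders describe the same picture in another measure. The analysis yields a bond order of 0.15 for C1-H1 at the transition state and a bond order of 0.30 for C1-C4. As shares of the whole change, C1-H1 has made 84% of its change in bond order, and O2-H1 has made 77% of its change in bond order. For the carbon-carbon bond, C1-C4 has made 32% of its change in bond order. The carbonyl bond has a bond order of 1.21 for C4-O2. The charges on the two atoms of the breaking bond can be set side by side for the two pictures. C1 carries -0.39 e on C1 in the reactant and -0.65 e on C1 at the transition state. H1 carries 0.14 e on H1 in the reactant and 0.35 e on H1 at the transition state. Over all three bonds, the three forming and breaking bonds have made 64% of their change in bond order on average. As to where the saddle point stands between the two sides, the blind forecast that the transition state would be late holds: this is a late transition state.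

The energies remain. The data set has a reaction energy that comes to 40.2 kcal/mol. For the way back there is a reverse barrier of 49.1 kcal/mol above the product. In the forward direction the calculation finds a barrier above the reactant that comes to 89.3 kcal/mol. Against that height, the blind forecast of 82.0 kcal/mol for the barrier came out 7.3 kcal/mol too low.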